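`COc1ccc([C:3]#[N+:9][N-:4]C)cc1.CO[C:5]#[CH:6]`

Notes to self on what "the barrier" means for one saddle point. The ring where the bonds change has five atoms, C3, N9, N4, C5 and C6, in the step `COc1ccc([C:3]#[N+:9][N-:4]C)cc1.CO[C:5]#[CH:6]>>COc1ccc(-[c:3]2[n:9][n:4](C)[c:5](OC)[cH:6]2)cc1`. As drawn, C3 is triply bonded to N9 and carries an aryl ring with a methoxy group para to it. N9 has the plus charge, and N4 has the minus charge and a methyl group. On the other partner, C5 carries a methoxy group and C6 carries the terminal hydrogen. Two bonds form, C3-C6 and N4-C5, and they close the new ring. The step drawn here, read from left to right, is a 1,3-dipolar cycloaddition of a nitrile imine to an alkyne.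

So how high is the barrier of this step? Which number do I quote once zero-point energy, thermal terms, low modes and the standard state come in? How far does that number move with the level of theory, and how far with a continuum solvent?

First the convention: unless something else is named, an energy here is an electronic energy at ωB97M-V/def2-TZVP on geometries from B3LYP-D3(BJ)/def2-SVP in the gas phase, and a barrier is counted from the complex of the two partners. On that footing the calculation finds an 11.8 kcal/mol barrier at ωB97M-V/def2-TZVP//B3LYP-D3(BJ)/def2-SVP in the gas phase, in electronic energy, above the complex of the two partners.

Now one kind of energy after another, on the same saddle point. Next comes an 11.6 kcal/mol barrier at ωB97M-V/def2-TZVP//B3LYP-D3(BJ)/def2-SVP in the gas phase, in electronic energy with zero-point energy, above the complex of the two partners. The step then shows a 10.7 kcal/mol barrier at ωB97M-V/def2-TZVP//B3LYP-D3(BJ)/def2-SVP in the gas phase, in enthalpy, above the complex of the two partners. Free energy is the next stop, with a 14.0 kcal/mol barrier at ωB97M-V/def2-TZVP//B3LYP-D3(BJ)/def2-SVP in the gas phase, in free energy (harmonic, 1 atm), above the complex of the two partners. The low modes get their own treatment after that, and the computed value is a 13.0 kcal/mol barrier at ωB97M-V/def2-TZVP//B3LYP-D3(BJ)/def2-SVP in the gas phase, in free energy (low modes after Grimme, 1 atm), above the complex of the two partners.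

The standard state is the reference amount of each species that a free energy refers to: a fixed pressure for a gas, a fixed concentration for a dissolved species. Moving that reference, the step has a 14.0 kcal/mol barrier at ωB97M-V/def2-TZVP//B3LYP-D3(BJ)/def2-SVP in the gas phase, in free energy (harmonic, 1 M), above the complex of the two partners. Its partner with the low-mode treatment is a 13.0 kcal/mol barrier at ωB97M-V/def2-TZVP//B3LYP-D3(BJ)/def2-SVP in the gas phase, in free energy (low modes after Grimme, 1 M), above the complex of the two partners.

Now the geometries stay put and the method changes. Level after level on the same structures (the saddle point and the minima on both sides, from B3LYP-D3(BJ)/def2-SVP), the barrier in electronic energy above the complex of the two partners in the gas phase reads 9.6 kcal/mol at B3LYP-D3(BJ)/def2-SVP, 10.7 kcal/mol at B3LYP-D3(BJ)/def2-TZVP, 12.6 kcal/mol at ωB97X-D/6-311+G(d,p), 13.3 kcal/mol at ωB97X-D/def2-TZVP and 11.8 kcal/mol at ωB97M-V/def2-TZVP. Taking these one at a time, going from B3LYP-D3(BJ)/def2-SVP to B3LYP-D3(BJ)/def2-TZVP//B3LYP-D3(BJ)/def2-SVP, in electronic energy in the gas phase, raises the barrier, counted from the complex of the two partners, by 1.1 kcal/mol. In the same way, going from B3LYP-D3(BJ)/def2-SVP to ωB97X-D/6-311+G(d,p)//B3LYP-D3(BJ)/def2-SVP, in electronic energy in the gas phase, raises the barrier, counted from the complex of the two partners, by 3.0 kcal/mol. Likewise, going from B3LYP-D3(BJ)/def2-SVP to ωB97X-D/def2-TZVP//B3LYP-D3(BJ)/def2-SVP, in electronic energy in the gas phase, raises the barrier, counted from the complex of the two partners, by 3.7 kcal/mol.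

Continuum solvent comes last. Going from the gas phase to a conductor-like polarizable continuum model of acetonitrile at B3LYP-D3(BJ)/def2-SVP, in electronic energy, moves the barrier, counted from the complex of the two partners, by 0.5 kcal/mol, which counts as about the same. Alongside it, going from the gas phase to the SMD (solvation model based on density) continuum model of acetonitrile at B3LYP-D3(BJ)/def2-SVP, in electronic energy, moves the barrier, counted from the complex of the two partners, by 0.7 kcal/mol, which counts as about the same. For the second medium, going from the gas phase to a conductor-like polarizable continuum model of toluene at B3LYP-D3(BJ)/def2-SVP, in electronic energy, moves the barrier, counted from the complex of the two partners, by 0.3 kcal/mol, which counts as about the same. Alongside that one, going from the gas phase to the SMD (solvation model based on density) continuum model of toluene at B3LYP-D3(BJ)/def2-SVP, in electronic energy, moves the barrier, counted from the complex of the two partners, by 0.5 kcal/mol, which counts as about the same.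

Last, where the step leads. The step ends with a reaction energy of -113.1 kcal/mol at B3LYP-D3(BJ)/def2-SVP in the gas phase, in electronic energy, between the minima at the two ends of the path. It also carries a reaction energy of -117.3 kcal/mol at ωB97M-V/def2-TZVP//B3LYP-D3(BJ)/def2-SVP in the gas phase, in electronic energy, between the minima at the two ends of the path.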